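Question: for the endo cycloaddition of `[CH2-]/[N+](C)=C\C#N` to `C=COC`, follow the reaction along its computed path and say where the transition state lies, how the two new bonds develop and how high the barrier is.

Start with what the drawings show, using the labelled reaction `C/[N+:3]([CH2-:8])=[CH:2]/C#N.CO[CH:5]=[CH2:1]>>CO[C@H:5]1[CH2:8][N:3](C)[C@H:2](C#N)[CH2:1]1`. In the ylide `C/[N+:3]([CH2-:8])=[CH:2]/C#N` the positively charged nitrogen N3 carries a methyl group and sits between two carbon ends. One end is C8, a bare methylene carbon that bears the formal negative charge. The other end is C2, which carries one hydrogen and the cyano group and is drawn with a double bond to N3. In the vinyl ether `CO[CH:5]=[CH2:1]` the carbon C5 carries the methoxy group, and C1 is the unsubstituted methylene end of the double bond.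

The product `CO[C@H:5]1[CH2:8][N:3](C)[C@H:2](C#N)[CH2:1]1` is a saturated five-membered ring made of one nitrogen and four carbons. Reading its labels gives the pairing of the ends. The cyano-bearing carbon joins the free methylene end of the alkene, so C2-C1 forms. The ylide's methylene carbon joins the methoxy-bearing carbon, so C8-C5 forms. Within the alkene, C1-C5 drops to a single bond, and so does C2-N3 within the ylide. The formal charges on N3 and C8 are gone in the product, and both C2 and C5 become stereocentres.

Three things are open. How do the two new bonds develop along the path? Where on that path does the transition state lie? How high is the climb?

Two conventions are needed for what comes next. For the electronic bookkeeping, the bond orders are of Wiberg's kind, in the IAO basis. For the energies, barriers are counted from the complex of the two partners; unless something else is named they are given in electronic energy, in the gas phase, at B3LYP-D3(BJ)/def2-SVP.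

The place to look on the reactant side is the pair of gaps between the ends of the ylide and the ends of the alkene: at 26% of the stretch of the path in which the bonds change the electronic energy at B3LYP-D3(BJ)/def2-SVP in the gas phase is 7.6 kcal/mol above the complex of the two partners, with C2-C1 at 2.55 Å (bond order 0.17), C8-C5 at 2.43 Å (0.20).

Where does the top of the path lie? According to the calculation, the transition state lies at 37% of the stretch of the path in which the bonds change. In terms of the bonds, judged by how far the bond changes have come, the transition state is early.

How far along the path does each new bond reach its midpoint? For the bond at the cyano-bearing carbon, C2-C1 is half changed at 54% of the stretch of the path in which the bonds change. For the bond at the methoxy-bearing carbon, C8-C5 is half changed at 49% of that stretch. As for the overall course, along the path the bonds change in one stage.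

On the product side the same two distances are the ones to read again, now as bonds of the ring that is closing: at 75% of the stretch of the path in which the bonds change the electronic energy at B3LYP-D3(BJ)/def2-SVP in the gas phase is 12.0 kcal/mol below the complex of the two partners, with C2-C1 at 2.04 Å (bond order 0.72), C8-C5 at 1.84 Å (0.81).

That leaves the height of the climb. The computed path has a barrier in electronic energy above the complex of the two partners at B3LYP-D3(BJ)/def2-SVP in the gas phase that comes to 8.7 kcal/mol. A single-point energy on the same geometries yields a barrier in electronic energy above the complex of the two partners at ωB97M-V/def2-TZVP//B3LYP-D3(BJ)/def2-SVP in the gas phase that comes to 10.4 kcal/mol.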